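The one bond to be made in `CC(=O)OC[C:3]([C-:7](C#N)[N+:2](C)=[CH2:5])=[O:6]>>CC(=O)OC[C:3]1=[C:7](C#N)[N:2](C)[CH2:5][O:6]1` is C5-O6. N2-C5 and C3-O6 each drop to a single bond, and C7-C3 rises to a double bond. As drawn, from left to right, this step is a ring closure of an acyl azomethine ylide to a 4-oxazoline. The reactant `[CH2:5]=[N+:2](C)[C-:7](C#N)[C:3](=[O:6])COC(C)=O` carries two formal charges on neighbouring atoms, the negative one on C7 and the positive one on N2. N2 bears a methyl group and stands doubly bonded to the methylene carbon C5. C7 bears a cyano group and is joined to the carbonyl carbon C3, whose oxygen is O6. C3 also bears an acetoxymethyl group, a methylene carbon linked through oxygen to an acetyl group. The atoms O6, C3, C7, N2 and C5 form an open chain in the reactant, and the new bond joins its two ends. The product `CC(=O)OCC1=C(C#N)N(C)CO1` has these five atoms in a five-membered ring and carries no formal charge. A solvent model enters by single points alone, on the geometries optimised in the gas phase; every barrier is taken from the reactant at its lowest located minimum; the barriers told here are electronic energies, all at B3LYP-D3(BJ)/def2-SVP. In the gas phase this step's barrier is 7.6 kcal/mol; in a conductor-like polarizable continuum model of acetonitrile it is 9.4 kcal/mol; that makes a shift of +1.8 kcal/mol. In the class as counted, 43 steps, this change of medium moves the barrier by +1.2 kcal/mol in the median; +0.4 kcal/mol to +2.0 kcal/mol covers eight of ten steps; this step, itself counted, lies within that span. With a further step of the class in view, to get the barrier in the conductor-like model of acetonitrile, add 1.2 kcal/mol to the one in the gas phase, the margin being 0.8 kcal/mol, the farthest that the span runs from its median; the margin is on the shift alone, not on how true the continuum model is; at 0.8 kcal/mol the margin is over half of the median's 1.2 kcal/mol: the rule says which way the barrier shifts rather than how far. With this step's own numbers the rule reads 7.6 kcal/mol plus 1.2 kcal/mol, or 8.8 kcal/mol, beside 9.4 kcal/mol computed in the conductor-like model of acetonitrile; the two lie 0.6 kcal/mol apart, inside the margin; had nothing been added, 1.8 kcal/mol would lie between the two.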